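`FC(F)[N+:1]([CH-:8][CH:4]=[CH2:2])=[CH2:5]`

The bonds C5-C2, C8-C4, N1-C5 and C4-C2 are the ones to find in `FC(F)[N+:1]([CH-:8][CH:4]=[CH2:2])=[CH2:5]>>FC(F)[N:1]1[CH:8]=[CH:4][CH2:2][CH2:5]1`. The step drawn here, read from left to right, is a 1,5-electrocyclisation of a C-vinyl azomethine ylide.

What do you have on the left? A single open chain of five atoms, running C5, N1, C8, C4, C2. Read along it. C5 is a methylene end, joined by a double bond to N1. N1 carries the formal positive charge and also bears a difluoromethyl group. C8, on the other side of N1, carries the formal negative charge and one hydrogen. C8 is joined by a single bond to C4, a carbon with one hydrogen, and C4 is joined by a double bond to C2, the second methylene end.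

What sits at the reacting carbons? C5 and C2 carry hydrogens alone. The two fluorines stand on the carbon attached to N1, and that carbon has no bond on the list of changes.

So what has to happen? The two methylene ends, C5 and C2, meet: C5-C2 is the one bond that forms. Is anything broken outright? No: every other pair of neighbours stays joined, and three bonds change order instead. C8-C4 rises to a double bond. N1-C5 drops to a single bond. C4-C2 drops to a single bond.

And the right-hand side? The product has a new five-membered ring, closed by C5-C2, with N1 and four carbons in it. Its double bond lies between C8 and C4, and N1 and C8 bear no formal charge.

Both barriers are electronic energies in the gas phase, counted from the reactant at its lowest located minimum, on geometries from B3LYP-D3(BJ)/def2-SVP. At B3LYP/def2-SVP this step's barrier is 8.8 kcal/mol, at B3LYP-D3(BJ)/def2-SVP 8.2 kcal/mol: a move by -0.6 kcal/mol. For that change the class's median is -0.5 kcal/mol over 93 steps computed alike; eight of ten lie between -1.0 kcal/mol and +0.1 kcal/mol; this step lies inside that span. Between B3LYP/def2-SVP and B3LYP-D3(BJ)/def2-SVP the class's median move is small, -0.5 kcal/mol: on a next step of this class computed alike it is the allowance that counts: 0.6 kcal/mol around the barrier at B3LYP/def2-SVP with the median added, as in eight of ten or more of these steps. For this step too the sum came within the allowance: 8.3 kcal/mol, 0.1 kcal/mol from its barrier at B3LYP-D3(BJ)/def2-SVP; with nothing added the two barriers lie 0.6 kcal/mol apart; this step is one of the 93 steps counted.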